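A: Take the step as drawn: `c1c(-c2c(OC)cccc2)ccc(N2CCN(C)CC2)c1/[CH:8]=[CH:4]/C(=O)c1c(cc(OC)cc1)F.[cH:7]1o[cH:9][cH:2][cH:6]1>>N1(CCN(CC1)C)c1ccc(-c2c(cccc2)OC)cc1[C@H:8]1[C@H:9]2O[C@@H:7]([C@@H:4]1C(=O)c1ccc(OC)cc1F)[CH:6]=[CH:2]2`.

B: What do the labels mark?

A: In the substrate, C4 and C8 share a double bond. C4 carries the ketone group, and C8 carries an aryl ring with a methylpiperazine group and a methoxyphenyl group. In the furan, C9 and C7 are the two carbons bonded to oxygen, with C2 and C6 between them.

B: And in the product?

A: C8-C9 and C4-C7 form, and the oxygen bridges C9 and C7. C4-C8, C9-C2 and C6-C7 each drop to a single bond, and C2-C6 becomes double. As drawn, the step is a Diels-Alder reaction.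

B: What would somebody expect from the drawings?

A: The forecaster was shown the structures, the bonds that change, the method and what was asked, and no number. The forecaster reasoned that the furan would be a poor diene because reaction would give up the stabilisation of its ring. It expected this cost to appear in the barrier.

B: And the substrate?

A: The forecaster judged that one ketone group would activate the alkene only weakly. It reasoned that the aryl ring on C8 would lose its conjugation with the alkene on reaction. It thought that this ring and its piperazine would also make C8 less electrophilic. It expected these features to raise the barrier. It expected some attraction between the large ring groups and the furan to offset this in part.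

B: What shape was pictured for the transition state?

A: The forecaster reasoned that the ketone would polarise the alkene and make C8 the site of greatest acceptor character. It expected charge to flow from the furan into the carbonyl group. It therefore expected C8-C9 to run ahead of C4-C7. It reasoned that the aryl ring on C8 would moderate that gap and would leave it in place.

B: Then the calculation.

A: Gas-phase electronic energy is meant, counted from the isolated molecules. The neural network potential OrbMol v2 supplied the coordinates and energies. The potential mimics ωB97M-V/def2-TZVPD. Geometries and energies both carry a correction from a small network trained on similar steps at the potential's target DFT level.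

B: Where do the two sides lie?

A: The step has an energy of reaction of -10.0 kcal/mol between the separate, relaxed molecules of both sides.

B: How high is the climb?

A: The calculation shows an activation barrier of 18.0 kcal/mol. The blind forecast of 22.0 kcal/mol for the barrier proved 4.0 kcal/mol too high. The barrier belongs to a single initial conformer.

B: What do the bonds look like at the transition state?

A: Bond orders (Wiberg) and charges are from GFN2-xTB. Across the alkene lies C4-C8 with a bond order of 1.34 in the transition structure. Round the furan ring lie C9-C2 with a bond order of 1.26, C2-C6 with a bond order of 1.56 and C6-C7 with a bond order of 1.33. The new bonds show C8-C9 with a bond order of 0.46 and C4-C7 with a bond order of 0.27.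

B: And their lengths?

A: The finished bonds give C8-C9 measuring 1.57 Å at the product end and C4-C7 measuring 1.57 Å at the product end of the path. On the side of C9, the saddle point has C8-C9 of length 1.96 Å in the transition state. The forecast of 2.07 Å for C8-C9 came out 0.11 Å too long.

B: And on the side of C7?

A: There the optimised structure has C4-C7 of length 2.27 Å in the transition structure. The guess of 2.42 Å for C4-C7 was 0.15 Å too long. The carbonyl group on the alkene lies under the diene (endo), and the other approach is not told here.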